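The forecaster thought first of an internal hydrogen swap on seeing `O=CNCCO` go to `O=CCNCO`. The labelled reaction is `C([NH:4][CH:6]=[O:5])[CH2:10][OH:7]>>C([NH:4][CH2:6][OH:5])[CH:10]=[O:7]`. Two hydrogens move within one molecule. H10 leaves the carbinol carbon C10 and ends on the formyl carbon C6. H7 leaves the hydroxyl oxygen O7 and ends on the formyl oxygen O5. In bond terms, C10-H10 breaks and C6-H10 forms, O7-H7 breaks and O5-H7 forms. The O7-C10 bond rises to a double bond, and C6-O5 drops to a single bond. An alcohol end becomes an aldehyde end, and the formamide end becomes a carbon that carries a hydroxyl group next to N4.

The forecaster reasoned that moving two hydrogens in one cyclic arrangement would be geometrically demanding. It reasoned that handing a hydrogen from one carbon to another should be costly in itself. The forecaster argued that C6 would be a reluctant taker of H10, since the lone pair on N4 should mute it. In the forecaster's view the product should lie above the reactant, because the amide conjugation would be given up. The forecaster concluded that the barrier should be high and that the transition state should look like the product. The forecaster also held that C6 would become a good taker of H10 only once H7 arrived on O5, so it expected the transfer to oxygen to run ahead of the transfer to carbon. The forecaster inferred that H10 should be past the middle of its journey, so that C6-H10 would already be fairly short. It thought that H7 should be close to its final distance from O5.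

Now to what the calculation gives for the geometry. The reacting atoms C10, H10, C6, O5, H7 and O7 form a ring of six atoms at the saddle point. The starting distances are C10-H10 at 1.11 Å at the reactant end of the path and O7-H7 at 0.98 Å. In the ring the calculation gives C6-H10 at 1.45 Å and O5-H7 at 1.09 Å and C10-H10 at 1.39 Å and O7-H7 at 1.36 Å at the transition state. The two new bonds settle in the end to C6-H10 at 1.11 Å at the product end of the path and O5-H7 at 0.97 Å.

How far has each bond come by then? A note on terms: by bond order is meant the Wiberg bond order in the IAO basis, by charge the IAO charge, at B3LYP-D3(BJ)/def2-SVP. For the hydrogen that travels between the carbons, C10-H10 has made 49% of its change in bond order at the transition state, and C6-H10 has made 45% of its change in bond order. For the hydrogen that travels between the oxygens, O7-H7 has made 65% of its change in bond order, and O5-H7 has made 65% of its change in bond order. Setting the two new bonds side by side, the bond order of C6-H10 at the transition state, 0.42, is smaller than that of O5-H7, 0.57. On the two old bonds, the bond order of C10-H10 at the transition state, 0.48, is larger than that of O7-H7, 0.30. By both distance and bond order, H10 is still just short of the middle of its journey, not past it as the forecaster had guessed. Over the whole set, the four forming and breaking bonds have made 56% of their change in bond order on average at the transition state, and along the path the bonds change in one stage. The heavy-atom skeleton of the ring shows O7-C10 with a bond order of 1.41 at the transition state and C6-O5 with a bond order of 1.26. The amide link appears as N4-C6 with a bond order of 1.09.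

What charge does the travelling H10 carry? The calculation gives H10 with a charge of 0.10 e at the reactant end of the path and then H10 with a charge of 0.04 e at the transition state. Its partner H7 keeps to H7 with a charge of 0.33 e at the reactant end of the path and H7 with a charge of 0.33 e at the transition state.

How high is the climb? The convention comes in here: unless something else is named, an energy here is an electronic energy at M06-2X/def2-TZVP on geometries from B3LYP-D3(BJ)/def2-SVP in the gas phase, and a barrier is counted from the minimum at the reactant end of the path. The calculation gives a barrier of 63.9 kcal/mol in electronic energy above the minimum at the reactant end of the path at M06-2X/def2-TZVP//B3LYP-D3(BJ)/def2-SVP in the gas phase. For the step as a whole it gives a reaction energy of 23.9 kcal/mol in electronic energy between the minima at the two ends of the path at M06-2X/def2-TZVP//B3LYP-D3(BJ)/def2-SVP in the gas phase.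

That leaves the four guesses to be checked one at a time. On the height of the climb, the blind forecast of 45.0 kcal/mol for the barrier in electronic energy above the minimum at the reactant end of the path at M06-2X/def2-TZVP//B3LYP-D3(BJ)/def2-SVP in the gas phase came out 18.9 kcal/mol too low. On where the saddle point sits along the way, the blind forecast that the transition state would be late does not hold: the saddle point is central. On the new bond to carbon, the blind forecast of 1.35 Å for C6-H10 at the transition state came out 0.10 Å too short, which counts as a hit. On the new bond to oxygen, the forecast of 1.10 Å for O5-H7 came out 0.01 Å too long, which counts as a hit.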